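`C[C@H:3](C1CCC1)[OH:5].C/[CH:1]=[N:9]/C`

Let us begin with what sits on the reacting atoms. C3 carries a methyl group, a cyclobutyl ring, the oxygen O5 and the hydrogen H3, and O5 carries the hydroxyl hydrogen H5. That ring has four carbon atoms as drawn. On the other partner, C1 carries a methyl group and one hydrogen, and it is double-bonded to N9, which carries a methyl group of its own.

We write the step on the board as `C[C@H:3](C1CCC1)[OH:5].C/[CH:1]=[N:9]/C>>C[C:3](C1CCC1)=[O:5].C[CH2:1][NH:9]C`.

The step drawn here, read from left to right, is an uncatalysed transfer of two hydrogens from an alcohol to an imine.

Reading across the arrow, H3 moves from C3 to C1, and H5 moves from O5 to N9. So H3-C1 and H5-N9 form, while H3-C3 and O5-H5 break. C3-O5 rises to a double bond, and C1-N9 drops to a single bond.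

What should we look for? The forecaster reasoned that both hydrogens would shift within one transition state, with no intermediate on the way. The forecaster argued that moving a hydride to a neutral imine would be costly with no metal or acid to polarize it. The forecaster expected H3-C3 to change before H3-C1. The forecaster pictured H3-C3 stretched at the saddle, while H3-C1 would still be long. It reasoned that the new bonds would be less developed than the old ones were broken, so the transition state should be late.

Now we need our conventions on the board: unless something else is named, an energy here is an electronic energy at B3LYP-D3(BJ)/def2-SVP in the gas phase, and a barrier is counted from the complex of the two partners. For the bonds, bond orders are Wiberg bond orders in the IAO basis.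

Let us walk along the path and keep our eyes on H3 and H5, each between its old and its new partner: At 24% of the stretch of the path in which the bonds change the electronic energy at B3LYP-D3(BJ)/def2-SVP in the gas phase is 20.7 kcal/mol above the complex of the two partners, with H3-C1 at 1.71 Å (bond order 0.11), H5-N9 at 1.47 Å (0.22), H3-C3 at 1.12 Å (0.81), O5-H5 at 1.02 Å (0.66).

Where does the transition state lie? The transition state lies at 45% of the stretch of the path in which the bonds change. On its position, the blind forecast that the transition state would be late does not hold: the four forming and breaking bonds have made 50% of their change in bond order at the transition state, on average: by that measure (under 40% early, over 60% late) it is central; where it lies on the way, in per cent of the stretch, is another measure.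

How high is that saddle? The calculation gives a barrier of 37.1 kcal/mol in electronic energy above the complex of the two partners at ωB97M-V/def2-TZVP//B3LYP-D3(BJ)/def2-SVP in the gas phase. On the path we are walking, we have a barrier of 30.5 kcal/mol in electronic energy above the complex of the two partners at B3LYP-D3(BJ)/def2-SVP in the gas phase. The blind forecast of 35.0 kcal/mol for the barrier in electronic energy above the complex of the two partners at B3LYP-D3(BJ)/def2-SVP in the gas phase lies 4.5 kcal/mol over the calculated value.

Do the two bonds at H3 change together or one after the other? H3-C3 reaches half of its change at 51% of the stretch of the path in which the bonds change, and H3-C1 reaches half of its change at 52% of that stretch. Turning to the sequence of those two, the blind forecast that H3-C3 would change before H3-C1 along the path stays open: the calculation does not settle it.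

The shape of the path: the forecast that the path would run in one stage holds: the path runs in one stage.

We go on down the board and look at the former H3 on C1 and the former H5 on N9 once more: At 95% of the stretch of the path in which the bonds change the electronic energy at B3LYP-D3(BJ)/def2-SVP in the gas phase is 9.0 kcal/mol above the complex of the two partners, with H3-C1 at 1.12 Å (bond order 0.87), H5-N9 at 1.02 Å (0.85), H3-C3 at 1.91 Å (0.06), O5-H5 at 1.77 Å (0.06).

The point at 95% of that stretch is not the path's end: its energy stands 12.8 kcal/mol above the minimum at the product end of the path. The step comes out with a reaction energy of -3.8 kcal/mol in electronic energy between the minima at the two ends of the path at B3LYP-D3(BJ)/def2-SVP in the gas phase.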